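`FC(F)(F)[C:2]([CH2:7][C@@H:3](c1ccccc1)[CH:1]=[CH2:9])=[CH2:8]`

A: Two groups sit on the reacting atoms: a trifluoromethyl group on C2 and a phenyl ring on C3. The step as drawn is `FC(F)(F)[C:2]([CH2:7][C@@H:3](c1ccccc1)[CH:1]=[CH2:9])=[CH2:8]>>FC(F)(F)[C:2](=[CH2:7])[CH2:8][CH2:9]/[CH:1]=[CH:3]\c1ccccc1`.

B: Walk me along the chain of the reactant.

A: C2 carries the methylene end C8 through a double bond, and the methylene C7 links C2 to C3. C3 also carries C1, and C1 has a double bond to the methylene end C9. Between the two double bonds stand C7 and C3.

B: Which bonds change?

A: C9-C8 forms and C3-C7 breaks. C1-C3 rises to a double bond, and C7-C2 rises to a double bond. C9-C1 drops to a single bond, and C2-C8 drops to a single bond.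

B: What is the step, then?

A: The step drawn here, read from left to right, is a Cope rearrangement.

B: And the product as drawn?

A: C2 keeps its trifluoromethyl group and now has a double bond to C7. The phenyl ring stays on C3, and the stereocentre at C3 is gone. The chain and the phenyl ring stand cis on the new double bond.

B: What shape does the saddle point have?

A: In the optimised transition state the reacting atoms form a ring of six atoms, a boat.

B: That leaves three questions. How high is the saddle point? From which starting point is its height counted? What does the number do when the level of theory changes?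

A: Take them in turn. Barriers are counted from the reactant at its lowest located minimum; unless something else is named they are given in electronic energy, in the gas phase, at ωB97M-V/def2-TZVP//B3LYP-D3(BJ)/def2-SVP. The step carries a 46.2 kcal/mol barrier in electronic energy above the reactant at its lowest located minimum at ωB97M-V/def2-TZVP//B3LYP-D3(BJ)/def2-SVP in the gas phase.

B: Is there a second count of that height?

A: The same saddle point has a 44.4 kcal/mol barrier in electronic energy above the minimum at the reactant end of the path at ωB97M-V/def2-TZVP//B3LYP-D3(BJ)/def2-SVP in the gas phase.

B: Now keep the geometries and change the level.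

A: The barrier in electronic energy above the reactant at its lowest located minimum in the gas phase, always with the saddle point and the minima on both sides as optimised at B3LYP-D3(BJ)/def2-SVP, comes to 38.2 kcal/mol at B3LYP-D3(BJ)/def2-SVP, 41.5 kcal/mol at PBE0-D3(BJ)/def2-SVP, 46.1 kcal/mol at ωB97X-D/6-311+G(d,p), 45.9 kcal/mol at ωB97X-D/def2-TZVP and 46.2 kcal/mol at ωB97M-V/def2-TZVP.

B: How does each compare with the level of the geometries?

A: Set against B3LYP-D3(BJ)/def2-SVP, PBE0-D3(BJ)/def2-SVP//B3LYP-D3(BJ)/def2-SVP raises the barrier, counted from the reactant at its lowest located minimum, by 3.3 kcal/mol, both in electronic energy in the gas phase. Next, set against B3LYP-D3(BJ)/def2-SVP, ωB97X-D/6-311+G(d,p)//B3LYP-D3(BJ)/def2-SVP raises the barrier, counted from the reactant at its lowest located minimum, by 7.9 kcal/mol, both in electronic energy in the gas phase. Then, set against B3LYP-D3(BJ)/def2-SVP, ωB97X-D/def2-TZVP//B3LYP-D3(BJ)/def2-SVP raises the barrier, counted from the reactant at its lowest located minimum, by 7.7 kcal/mol, both in electronic energy in the gas phase.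

B: Where does the step lead?

A: The step has a reaction energy of -4.4 kcal/mol in electronic energy between the minima at the two ends of the path at B3LYP-D3(BJ)/def2-SVP in the gas phase. It also has a reaction energy of -3.4 kcal/mol in electronic energy between the minima at the two ends of the path at ωB97M-V/def2-TZVP//B3LYP-D3(BJ)/def2-SVP in the gas phase.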